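On seeing the two structures, the forecaster thought of a dipolar cycloaddition onto a ring double bond flanked by carbonyl groups at both ends. The forecaster reasoned that such an alkene would take up electron density from the occupied frontier orbital of the three-atom partner. It reasoned that the acetyl group across the ring should pull the climb down a step further. Against this, the forecaster argued that the loss of conjugation in the ring and the ordering already paid for in the complex would keep the barrier from vanishing. For the geometry, the forecaster mistook the carbon end of the three-atom unit for its nucleophilic end, which in a nitrile oxide is the oxygen, and it expected the carbon-carbon contact to be the tighter of the two at the saddle point. On that mistaken premise, the oxygen end was thought to be the weaker nucleophile, so its contact to carbon should still be the more open one. The forecaster assumed that the three-atom partner could approach with little bending, and it concluded that the transition state would be early.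

The drawn structures fix the bookkeeping. As to names, partner A is `C[C:4]#[N+:5][O-:9]`, which bears C4, N5 and O9, and partner B is `CC(=O)C1=CC(=O)[CH:2]=[CH:8]C1=O`, which bears C2 and C8. In the labelled reaction `C[C:4]#[N+:5][O-:9].CC(=O)C1=CC(=O)[CH:2]=[CH:8]C1=O>>CC(=O)C1=CC(=O)[C@@H:2]2[O:9][N:5]=[C:4](C)[C@@H:8]2C1=O` two bonds form: C4-C8 closes as a new bond between carbon atoms, and O9-C2 closes as a new bond between oxygen and carbon. C4-N5 drops to a double bond, and C8-C2 drops to a single bond. The product `CC(=O)C1=CC(=O)[C@@H]2ON=C(C)[C@@H]2C1=O` carries a newly made five-membered ring fused onto the six-membered ring, with the acetyl group and the remaining ring double bond untouched. At the transition state the reacting atoms form a ring of five atoms, and the path runs in one stage.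

The geometry of the saddle point comes next. The optimised structure shows C4-C8 measuring 2.14 Å at the transition state, against C4-C8 measuring 1.53 Å at the product end of the path. On this carbon-carbon separation, the blind forecast of 2.20 Å for C4-C8 at the transition state came out 0.06 Å too long, which counts as a hit. The other new contact appears with O9-C2 measuring 2.23 Å, and the path ends with O9-C2 measuring 1.46 Å at the product end of the path. The blind forecast of 2.50 Å for O9-C2 at the transition state came out 0.27 Å too long. The motion across the saddle point has a single imaginary frequency of 400i cm-1; within it, C4-C8 makes up 67% of the stretching of the two forming bonds in the imaginary mode.

How far have the bonds changed at this point? For what comes now, charges are IAO charges and bond orders are Wiberg bond orders in the IAO basis, at B3LYP-D3(BJ)/def2-SVP. In bond-order terms, C4-C8 has covered 34% of the way to its product bond order at the transition state, and O9-C2 has covered 28% of the way to its product bond order. The calculation also finds that on average the two forming bonds stand at 31% of their change in bond order, along with a synchronicity of 0.89 at the transition state. The bonds inside the partners are seen in a C4-N5 bond order of 2.08 at the transition state, a C8-C2 bond order of 1.49 and an N5-O9 bond order of 1.40. Regarding the place of the saddle point on the path, the blind forecast that the transition state would be early holds: the saddle point is early. Electron density moves between the molecules as well: partner A has given up 0.09 e of charge at the transition state.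

Only now does the question of energy arise. By convention, the level is ωB97M-V/def2-TZVP//B3LYP-D3(BJ)/def2-SVP in the gas phase and the energies are given in electronic energy with zero-point energy, unless something else is named; a barrier is counted from the complex of the two partners. A split of the climb into parts is available from the separated molecules: the 20.3 kcal/mol of electronic energy to distort partner A, the 5.2 kcal/mol of electronic energy to distort partner B and the electronic interaction energy of -22.3 kcal/mol between them add up to the barrier of 3.2 kcal/mol in electronic energy above the separated molecules at B3LYP-D3(BJ)/def2-SVP in the gas phase. The product side of the path is marked by a -31.6 kcal/mol reaction energy in electronic energy with zero-point energy between the minima at the two ends of the path at ωB97M-V/def2-TZVP//B3LYP-D3(BJ)/def2-SVP in the gas phase. The choice of functional matters for the height. One functional returns a 12.2 kcal/mol barrier in electronic energy with zero-point energy above the complex of the two partners at PBE0-D3(BJ)/def2-SVP//B3LYP-D3(BJ)/def2-SVP in the gas phase. Another returns a 17.8 kcal/mol barrier in electronic energy with zero-point energy above the complex of the two partners at M06-2X/6-311+G(d,p)//B3LYP-D3(BJ)/def2-SVP in the gas phase. The reference treatment arrives at a 15.5 kcal/mol barrier in electronic energy with zero-point energy above the complex of the two partners at ωB97M-V/def2-TZVP//B3LYP-D3(BJ)/def2-SVP in the gas phase. Set against that value, the blind forecast of 12.0 kcal/mol for the barrier in electronic energy with zero-point energy above the complex of the two partners at ωB97M-V/def2-TZVP//B3LYP-D3(BJ)/def2-SVP in the gas phase came out 3.5 kcal/mol too low.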